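`Oc1cc[nH:2]c1[NH2:7]`

Groups first: the amino group, N7, sits on the ring carbon right next to ring nitrogen N2, and N2 itself carries H2, as drawn here: `Oc1cc[nH:2]c1[NH2:7]>>Oc1cc[n:2][c-]1[NH3+:7]`. The class of this step gathers steps that start from one molecule, drawn from two public data sets and recomputed alike, in each of which, as here, a hydrogen-nitrogen bond forms and a hydrogen-nitrogen bond breaks. Membership goes by the changing bonds and by which of them share an atom, not by what else the molecule bears; the largest member has 10 non-hydrogen atoms. The reactant `[NH2:7]c1[nH:2]ccc1O` is a pyrrole: a five-membered ring of one nitrogen, N2, and four carbons. The carbon that bears N7 is bonded to N2 on one side and, on the other, to a carbon with a hydroxyl group; the remaining two ring carbons bear one hydrogen each. Nothing in the reactant carries a formal charge. N2 and N7 are two bonds apart through that carbon. Two bonds change, and both are to H2: N2-H2 breaks and N7-H2 forms. The product `[NH3+:7][c-]1[n:2]ccc1O` has N7 as an ammonium group, with three hydrogens and a formal positive charge; N2 bears no hydrogen and is bonded only to its two ring neighbours; the carbon between them now carries a formal negative charge. Both barriers are electronic energies in the gas phase, counted from the minimum at the reactant end of the path, on geometries from B3LYP-D3(BJ)/def2-SVP. Between B3LYP/def2-SVP and B3LYP-D3(BJ)/def2-SVP this step's barrier moves by +0.2 kcal/mol: from 51.7 kcal/mol to 51.9 kcal/mol. Over 75 steps of the class, computed alike, that change has a median of +0.1 kcal/mol; its middle eight tenths run from -0.2 kcal/mol to +0.4 kcal/mol: this step lies inside that span. A small median move, +0.1 kcal/mol: the allowance is what to mind; for a next step computed alike expect the barrier at B3LYP-D3(BJ)/def2-SVP within 0.3 kcal/mol of its barrier at B3LYP/def2-SVP plus the class's median: eight of ten or more of the counted steps lay inside. If nothing is added, this step's barrier at B3LYP/def2-SVP is 0.2 kcal/mol off the one at B3LYP-D3(BJ)/def2-SVP; once the median is added the distance is 0.1 kcal/mol (the sum: 51.8 kcal/mol): within the allowance. This step belongs to the 75 steps counted.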